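The reaction as drawn is `NC(O)[CH3:3].O=[C:9]=[CH2:7]>>NC(O)[CH2:3][C:9](=O)[CH3:7]`: in the amino alcohol the reacting carbon C3 is a methyl carbon, and the carbon next to it bears an amino group, a hydroxyl group and a hydrogen, while in ketene the reacting carbon C9 is doubly bonded both to oxygen and to the methylene end C7. A class here gathers steps in which the same bonds change; in this step a carbon-carbon bond forms, a carbon-hydrogen bond forms, a carbon-hydrogen bond breaks and a carbon-carbon double bond becomes a single bond; its fellow members are steps that start from two molecules, from a public data set, recomputed here. Of a structure only the changing bonds, and which of them have an atom in common, decide on membership; 10 non-hydrogen atoms is the largest member's size.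

H3 is one of the three hydrogens on C3. C7 bears two hydrogens and C9 bears none. The C3-C9 bond forms between the two molecules. In the same step the C3-H3 bond breaks, the C7-H3 bond forms, and C7-C9 drops to a single bond. At the saddle point the reacting atoms C3, H3, C7 and C9 form a ring of four atoms. The product is a methyl ketone: C9 is now a carbonyl carbon bearing C3 and C7, C7 is a methyl carbon with the former H3 as its third hydrogen, and C3 is a methylene carbon joined to C9.

On geometries from B3LYP-D3(BJ)/def2-SVP throughout: electronic energies in the gas phase, with barriers from the separated molecules. 64.9 kcal/mol at B3LYP/def2-SVP, 60.1 kcal/mol at B3LYP-D3(BJ)/def2-SVP: this step's barrier moves by -4.8 kcal/mol between the two. In its class, 86 steps computed alike, the same change comes to -5.7 kcal/mol in the median and to between -7.4 kcal/mol and -4.2 kcal/mol in eight of ten: this step lies inside that span. For a next step computed alike expect the barrier at B3LYP-D3(BJ)/def2-SVP within 1.7 kcal/mol of its barrier at B3LYP/def2-SVP plus the class's median: of the steps counted, eight of ten or more bear that out. If nothing is added, this step's barrier at B3LYP/def2-SVP is 4.8 kcal/mol off the one at B3LYP-D3(BJ)/def2-SVP; once the median is added the distance is 0.9 kcal/mol (the sum: 59.2 kcal/mol): within the allowance. This step belongs to the 86 steps counted.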